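Look at the two structures with me, and begin where the forecaster began. The forecaster thought at once of a methyl group shifting between two neighbouring ring atoms. Here is the step with its labels: `C[C:8]1=[N:6][CH:9]=[N:4][C@@H:5]1[CH3:7]>>C[c:8]1[n:6][cH:9][n:4]([CH3:7])[cH:5]1`. You can read the bookkeeping off the drawing yourself. In the reactant `C[C:8]1=[N:6][CH:9]=[N:4][C@@H:5]1[CH3:7]` the methyl carbon C7 is bonded to C5, a ring carbon that also carries a hydrogen and has N4 and C8 as its ring neighbours. In the product `C[c:8]1[cH:5][n:4]([CH3:7])[cH:9][n:6]1` the same methyl carbon is bonded to N4. So C7-C5 breaks and C7-N4 forms, and the three reacting atoms C7, C5 and N4 make a ring of three atoms at the transition state.

What would such a saddle point look like? The forecaster pictured a bridged arrangement, with the methyl carbon partly bonded to both of its partners. It reasoned that the electrons of the old bond would be spread over the three centres.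

How high should the barrier be? The forecaster argued that a neutral, closed-shell molecule would offer a migrating methyl group no cheap means of moving. It thought that the lone pair on nitrogen could give no help to the incoming group, and it thought that the migrating carbon could not easily invert. The forecaster judged that only the stabilisation developing in the ring would temper the cost. The barrier was therefore expected to be high.

And the two partial bonds? The breaking bond was expected to be stretched well beyond its normal length. The forming bond was expected to be somewhat longer than the breaking one, since the forecaster thought that a favourable product would pull the saddle point toward the reactant side. The forecaster concluded, because both partial bonds should be of like length in a bridged structure, that the transition state would be central.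

Now set the calculated pictures side by side. For the bond that breaks, the calculation gives a C7-C5 distance of 1.54 Å in the reactant as the data set optimised it. At the saddle point it gives C7-C5 at 2.01 Å and C7-N4 at 1.94 Å at the transition state. For the bond that forms, it gives a C7-N4 distance of 1.46 Å in the product as the data set optimised it.

How strongly is the methyl carbon tied to each partner at the saddle point? A word on the measure comes before the answer: bond orders are Wiberg bond orders in the IAO basis and charges are IAO charges, at B3LYP-D3(BJ)/def2-SVP on the data set's geometries. The calculation then gives a bond order of 0.42 for C7-C5 at the transition state and a bond order of 0.47 for C7-N4. On how far each has come: C7-C5 has made 58% of its change in bond order, and C7-N4 has made 47% of its change in bond order. On their average: the two forming and breaking bonds have made 52% of their change in bond order on average.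

What about the four ring bonds whose computed bond orders change? Going round the ring, the calculation gives a bond order of 1.39 for N4-C9 and a bond order of 1.38 for C8-C5. For the other two it gives a bond order of 1.40 for N6-C8 and a bond order of 1.44 for C9-N6.

And the charge on the migrating carbon? The calculation puts -0.38 e on C7 in the reactant as the data set optimised it and -0.25 e on C7 at the transition state.

Now you need energies, and with them a convention: barriers are counted from the reactant as the data set optimised it; unless something else is named they are given in enthalpy, in the gas phase, at B97-D3/def2-mSVP. The data set of Grambow, Pattanaik and Green reports no path followed down from this saddle point; it checked that the motion of the imaginary mode fits the bonds that change; the energies at B97-D3/def2-mSVP are the set's, and the bond orders, the charges and any energy named at B3LYP-D3(BJ)/def2-SVP are ours, on the set's geometries. The data set lists this step in the opposite direction: the side told here as the reactant is the one that it lists as the product, and the barrier told here is counted from the data set's own energies of the saddle point and of that side. For the methyl shift the calculation gives a barrier of 50.6 kcal/mol in enthalpy at B97-D3/def2-mSVP in the gas phase (above the reactant as the data set optimised it). Between the two sides it gives a -9.1 kcal/mol reaction energy in enthalpy at B97-D3/def2-mSVP in the gas phase (between the two sides as the data set optimised them). For the way back it gives a 59.8 kcal/mol reverse barrier in enthalpy at B97-D3/def2-mSVP in the gas phase (above the product as the data set optimised it).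

That leaves the verdicts, item by item. On the barrier: the blind forecast of 48.0 kcal/mol for the barrier in enthalpy at B97-D3/def2-mSVP in the gas phase (above the reactant as the data set optimised it) lies 2.6 kcal/mol under the calculated value. On the bond that breaks: the blind forecast of 1.98 Å for C7-C5 at the transition state is 0.03 Å shorter than the calculated value and counts as a hit. On the bond that forms: the forecast of 2.12 Å for C7-N4 is 0.18 Å longer than the calculated value. On the position of the saddle point: the blind forecast that the transition state would be central holds: the saddle point is central.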